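Start with the groups on the reacting atoms in the reaction as drawn: `c1cc([C@H:1]2O[CH2:8][CH:9]=[CH:5]2)ccn1>>c1cc(-[c:1]2o[cH:8][cH:9][cH:5]2)ccn1.[H][H]`. As drawn, from left to right, this step is a loss of dihydrogen from a five-membered ring (a 1,4-elimination across the ring). The reactant is a dihydrofuran with a pyridine ring attached. Its five-membered ring runs C1, oxygen, C8, C9, C5, and C5 closes back onto C1. C1 carries four different groups: the ring oxygen, C5, the hydrogen H1 and the pyridine ring, joined through the ring carbon opposite the nitrogen. That makes C1 a stereocentre. C8 is a methylene carbon on the other side of the ring oxygen, and one of its two hydrogens is H8. C9 and C5 share the one carbon-carbon double bond of the ring, and each bears one hydrogen that stays in place. The ring oxygen therefore links the two carbons that give up hydrogen. One of these carbons bears the pyridine ring, and the other bears only hydrogens besides its ring bonds.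

Two bonds break, H1-C1 and C8-H8. One bond forms, H1-H8, and the two hydrogens leave as a separate molecule of dihydrogen. Within the ring, C1-C5 rises to a double bond, C9-C8 rises to a double bond, and C5-C9 drops to a single bond. The organic product is a furan with the pyridine ring on C1, which now bears no hydrogen and is no longer a stereocentre, while C8 keeps one hydrogen.

Both barriers are electronic energies in the gas phase, counted from the reactant at its lowest located minimum, on geometries from B3LYP-D3(BJ)/def2-SVP. 49.4 kcal/mol at B3LYP/def2-SVP, 48.5 kcal/mol at B3LYP-D3(BJ)/def2-SVP: this step's barrier moves by -0.9 kcal/mol between the two. That move has a median of -1.5 kcal/mol in its class (149 steps computed alike) and runs from -2.1 kcal/mol to -0.9 kcal/mol in eight of ten: this step lies at the upper edge of that span. In eight of ten or more of these steps the class's median, added to the barrier at B3LYP/def2-SVP, gave the barrier at B3LYP-D3(BJ)/def2-SVP to within 0.6 kcal/mol: on a next step of the class computed alike allow for that much. Held against this step: the sum, 47.9 kcal/mol, lies 0.6 kcal/mol from the barrier at B3LYP-D3(BJ)/def2-SVP, 48.5 kcal/mol: inside the allowance.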